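`C1C[N+:8]([O-:6])=[CH:3]C1.CN(C)C(=O)[C:7]#[N:5]`

On the left, C3 of the nitrone carries one hydrogen and a ring methylene, N8 carries a ring methylene and O6, and C7 of the nitrile carries the carbonyl carbon of a dimethylamide group: `C1C[N+:8]([O-:6])=[CH:3]C1.CN(C)C(=O)[C:7]#[N:5]>>CN(C)C(=O)[C:7]1=[N:5][C@@H:3]2CCC[N:8]2[O:6]1`.

The step drawn here, read from left to right, is a 1,3-dipolar cycloaddition of a nitrone to a nitrile.

The nitrone is a five-membered ring made of N8, C3 and three methylene carbons, with a double bond between C3 and N8, a formal plus charge on N8 and a formal minus charge on O6. The partner is a small open-chain molecule with a triple bond between C7 and N5. On the product side stands one molecule with two new bonds: C3-N5 forms between the ring carbon and the nitrile nitrogen, and O6-C7 forms between the oxygen and the nitrile carbon. No pair of atoms comes apart. C3-N8 drops to a single bond, and N5-C7 is drawn as a double bond in the product. The new five-membered ring runs C3, N5, C7, O6, N8 and shares its C3-N8 edge with the old ring. The formal charges are gone from the drawn product. C3 is now a stereocentre, drawn in one fixed sense.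

Each reaction energy is taken between the separate, relaxed molecules of the two sides; the energies are electronic, in the gas phase; both levels are run on one set of geometries, from B3LYP-D3(BJ)/def2-SVP. At B3LYP-D3(BJ)/def2-SVP this step's reaction energy is -27.0 kcal/mol; at B3LYP-D3(BJ)/def2-TZVP it is -19.9 kcal/mol: the reaction energy shifts by +7.1 kcal/mol. In this class, with 67 steps counted, the same change of level shifts the reaction energy by +7.3 kcal/mol in the median, by +6.0 kcal/mol to +8.2 kcal/mol in eight of ten; this step, one of those counted, lies inside that span. For a further step of this class, the reaction energy at B3LYP-D3(BJ)/def2-TZVP is estimated as the one at B3LYP-D3(BJ)/def2-SVP plus 7.3 kcal/mol, allowing 1.3 kcal/mol, as far as that span reaches from the median; it is the shift's spread that the margin measures: how near either level comes to the true value is another matter. On this step: -27.0 kcal/mol plus 7.3 kcal/mol gives -19.7 kcal/mol; the value computed at B3LYP-D3(BJ)/def2-TZVP is -19.9 kcal/mol; the two values lie 0.2 kcal/mol apart, inside the margin.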